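In `C[C:4](C)=[O+:3][O-:6].CC(C)C[SH:8]>>CC(C)C[S:8][C:4](C)(C)[O:3][OH:6]`, the bonds to be made are C4-S8 and O6-H8, and the bond to be broken is S8-H8.

The step drawn here, read from left to right, is an addition of the S-H bond of a single thiol molecule across a carbonyl oxide, computed in the gas phase.

What stands on the left? Two molecules. The carbonyl oxide `C[C:4](C)=[O+:3][O-:6]` carries two methyl groups on its carbon, C4. Its central oxygen, O3, bears a formal positive charge and is double-bonded to C4. Its terminal oxygen, O6, bears a formal negative charge. The thiol `CC(C)C[SH:8]` has an isobutyl group on S8, and H8 is the hydrogen on that sulfur.

What stands on the right? One molecule, `CC(C)CSC(C)(C)OO`, a hydroperoxide with no formal charge on any atom.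

What becomes of the carbon of the carbonyl oxide? C4-O3 drops to a single bond. On the right, C4 has four single bonds, one of them to the sulfur of the former thiol.

What becomes of the sulfur and its hydrogen? On the right, S8 is a sulfide sulfur with carbon on both sides: the isobutyl group and C4. The former H8 is bonded to O6, the end atom of the hydroperoxide group.

Throughout this class two molecules become one; for both reaction energies the reactant side's energy is taken off the product side's: a difference between the separate, relaxed molecules of the two sides; energies, geometries and harmonic frequencies alike come from B3LYP-D3(BJ)/def2-SVP, gas phase; the free energies refer to 298.15 K and to ideal gases at 1 atm each; by the entropy term is meant minus the temperature times the step's change of entropy: plus where entropy falls, minus where it rises.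

The electronic reaction energy of this step, -41.3 kcal/mol, becomes -24.4 kcal/mol in free energy: the correction amounts to +16.9 kcal/mol.

+13.1 kcal/mol is the entropy term by itself: two freely moving molecules have become one, which trades translation and rotation for vibration; beside the entropy term stands +3.8 kcal/mol of zero-point energy and thermal enthalpy.

Taking every class together, over 30,148 computed steps in which two molecules become one, none larger than 28 non-hydrogen atoms, the correction has a median of +18.1 kcal/mol, and four in five lie between +16.0 kcal/mol and +19.8 kcal/mol; for a similar step of a class not counted here the rule by the count of molecules says: add 18.1 kcal/mol to its electronic reaction energy; margin 2.1 kcal/mol. That count is mostly of cycloadditions, though, and a whole class of any kind can lie outside its margin, often at about 15 kcal/mol.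

The 92 steps counted for this class have their median correction at +17.8 kcal/mol, and four in five of the corrections lie between +17.0 kcal/mol and +19.1 kcal/mol; the step told here stands under that range.

To estimate the reaction energy in free energy of a further step of this class, add 17.8 kcal/mol to its electronic reaction energy and allow a margin of 1.3 kcal/mol, the greatest distance from the median inside that range; at least four in five of the counted steps lie within it; both margins are on the correction between the two kinds of energy, neither on the level's own error.

This step by the count of molecules: -23.2 kcal/mol, against -24.4 kcal/mol from the calculation, a gap of 1.2 kcal/mol, inside the count's margin of 2.1 kcal/mol.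

The class's rule on this step: -41.3 kcal/mol plus 17.8 kcal/mol gives -23.5 kcal/mol, which lies 0.9 kcal/mol from the computed -24.4 kcal/mol, inside the class's margin of 1.3 kcal/mol; the nearer estimate is the class's; a step beyond the end of the class's range that lies nearer the median can still lie inside the class's margin, which is that range's longer side.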